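The drawing to start from is `C[C@H:5]1[O:2][C:7](=O)[C:1]1(O)O>>C[CH:5]=[C:1](O)O.O=[C:7]=[O:2]`: two hydroxyl groups sit on C1, a carbonyl oxygen sits on C7, and C5 carries a methyl group and one hydrogen, with C5 a stereocentre as drawn. What changes in this step is this: a carbon-carbon bond breaks, a carbon-oxygen bond breaks, a carbon-carbon single bond becomes a double bond and a carbon-oxygen single bond becomes a double bond; the class of this step holds steps that start from one molecule, taken from two public data sets and computed anew, that share one pattern of such changes with it. For the class it counts which bonds change and which of them share an atom, nothing else in the molecule; no member has more than 9 non-hydrogen atoms. The reactant is a lactone with a four-membered ring: the ring oxygen O2 links C5 to the carbonyl carbon C7, and C1, which holds no hydrogen, closes the ring by joining C7 to C5. Each of the three ring carbons is bonded to oxygen: C5 to one, C1 and C7 to two each. Two ring bonds break in this step, C1-C7 and C5-O2. These two share no atom, so the ring opens into two separate molecules. Of the other two ring bonds, C1-C5 rises to a double bond, and C7-O2 rises to a double bond as well. What is new in `C[CH:5]=[C:1](O)O` is the alkene bond between C1 and C5, with both hydroxyl groups on C1 and no stereocentre left at C5. What is new in `O=[C:7]=[O:2]` is the double bond from C7 to O2, beside the one C7 already had to its carbonyl oxygen. B3LYP-D3(BJ)/def2-SVP, gas phase, for energies, geometries and harmonic frequencies alike; in this class one molecule passes through the saddle point, and both barriers count from the minimum at the reactant end of the path. The energy that vibrations keep at absolute zero, the zero-point energy, differs between starting point and saddle point: that difference is added to the electronic barrier. The electronic barrier of this step, 38.0 kcal/mol, becomes 35.1 kcal/mol with zero-point energy: the correction amounts to -2.9 kcal/mol. 90 steps of the class are counted: their median correction is -3.1 kcal/mol, and four of five run from -4.0 kcal/mol to -2.4 kcal/mol; this step's correction lies inside that range. An estimate for a further step of the class: its electronic barrier with 3.1 kcal/mol taken off, give or take 0.9 kcal/mol; at least four counted steps in five bear that out. Checked on this step itself: 34.9 kcal/mol from the rule, 35.1 kcal/mol from the calculation, a distance of 0.2 kcal/mol, inside the margin.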